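`CC(=O)[C@@H:1]1[O:2][CH:9]=[C:6]1C>>CC(=O)/[CH:1]=[C:6](\C)[CH:9]=[O:2]`

`CC(C)(C)[C@@H:1]1[C:6](C)=[CH:9][O:2]1>>CC(C)(C)/[CH:1]=[C:6](\C)[CH:9]=[O:2]`

The pair shown is made of two reactions of a single class: from left to right as drawn, a four-electron ring opening of a 2H-oxete each time.

The single change between the two structures is the group on C1: an acetyl group in the acetyl member, a tert-butyl group in the tert-butyl member. On the left-hand side of each reaction stands a four-membered ring of C1, O2, C9 and C6. On the right-hand side stands an open chain, an unsaturated aldehyde with O2 as the carbonyl oxygen on C9. In both members O2-C1 breaks, and the ring is gone. O2-C9 rises to a double bond, C6-C1 rises to a double bond, and C9-C6 drops to a single bond. The changed group stands directly on C1, an atom whose bonds change, on each side: on the left-hand side C1 is the ring carbon bonded to O2 and C6, and on the right-hand side it is the alkene carbon doubly bonded to C6.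

The four reaction energies are electronic energies, computed at B3LYP-D3(BJ)/def2-SVP; two reaction energies within 1.0 kcal/mol of each other are too close to call; otherwise the more negative one is named as the lower; right-hand side less left-hand side, taken between the reactant and the product, each at its lowest located minimum: that is either member's reaction energy; the same structures, those optimised in the gas phase, are used in both media. In the gas phase, -29.7 kcal/mol is computed as the reaction energy of the acetyl member, -21.5 kcal/mol as that of the tert-butyl member: the acetyl member is lower in reaction energy by 8.2 kcal/mol. The reaction energies in a conductor-like polarizable continuum model of acetonitrile are -30.9 kcal/mol (the acetyl member) and -22.8 kcal/mol (the tert-butyl member): a difference of 8.1 kcal/mol, and the acetyl member lies lower. The difference, the tert-butyl member's reaction energy less the acetyl member's, is what a formal exchange would cost or give: the tert-butyl member's reaction forwards together with the acetyl member's backwards. Putting the conductor-like model of acetonitrile in place of the gas phase shifts the acetyl member's reaction energy by -1.2 kcal/mol and the tert-butyl member's by -1.3 kcal/mol; that takes the difference from +8.2 kcal/mol to +8.1 kcal/mol: a change of 0.1 kcal/mol. For 368 pairs from 264 reactions of the class, 0.6 kcal/mol is the median size of a difference's change, 1.0 kcal/mol that of a reaction energy's shift; in eight pairs out of ten the change is 1.1 kcal/mol or less; a lower member can be named in the gas phase in 303 pairs: in the conductor-like model of acetonitrile the same member is lower in 289, the other in none, and the call is too close in 14; this pair is part of that count. Given a further pair from this class, carry the difference in the gas phase over unchanged; eight times out of ten the difference in the conductor-like model of acetonitrile lies within 1.1 kcal/mol of that; of the 303 ranked pairs the ranking survives in 289; the 0.6 kcal/mol of a difference compares with 1.0 kcal/mol for a reaction energy on its own: larger, though not double; the 1.1 kcal/mol reflects how the differences scatter, not how accurate the continuum model is. This pair: a change of 0.1 kcal/mol in the difference, within the 1.1 kcal/mol that covers eight pairs in ten; the ranking is the same both times: the acetyl member lies lower in the gas phase and in the conductor-like model of acetonitrile.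

How often such an estimate holds was counted on some computed cases of the class; for further cases it may hold less often.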